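A: Start with the drawing, `Fc1cccc(/[CH:8]=[CH:7]\[CH2:3][N:9]=[N+:6]=[N-:2])c1>>Fc1cccc([C@@H:8]([N:2]=[N+:6]=[N-:9])[CH:7]=[CH2:3])c1`. C3 is a methylene carbon that carries the azide group through N9. Its neighbour C7 is joined by a double bond to C8, and C8 bears the fluorine-substituted benzene ring. N2, the terminal azide nitrogen, has the negative formal charge and N6 the positive one.

B: And on the right-hand side?

A: N2 now sits on C8, which also carries a hydrogen, the ring and a vinyl group, and N9 has become the terminal nitrogen. So N2-C8 forms and N9-C3 breaks, while C3-C7 rises to a double bond and C7-C8 drops to a single bond.

A: The step drawn here, read from left to right, is a [3,3]-sigmatropic shift of an allylic azide (Winstein rearrangement).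

B: Then the open questions. How high is the saddle point? How far does that number move from one kind of energy to the next? And from which minimum is it counted?

A: The level is ωB97M-V/def2-TZVP//B3LYP-D3(BJ)/def2-SVP in the gas phase and the energies are given in electronic energy, unless something else is named; a barrier is counted from the reactant at its lowest located minimum. For this shift the calculation finds a 28.3 kcal/mol barrier at ωB97M-V/def2-TZVP//B3LYP-D3(BJ)/def2-SVP in the gas phase, in electronic energy, above the reactant at its lowest located minimum.

B: Zero-point energy comes next. It is the vibrational energy that a molecule keeps even in its lowest quantum state.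

A: With that term included, the step has a 26.8 kcal/mol barrier at ωB97M-V/def2-TZVP//B3LYP-D3(BJ)/def2-SVP in the gas phase, in electronic energy with zero-point energy, above the reactant at its lowest located minimum.

B: And as enthalpy?

A: The climb comes out as a 26.5 kcal/mol barrier at ωB97M-V/def2-TZVP//B3LYP-D3(BJ)/def2-SVP in the gas phase, in enthalpy, above the reactant at its lowest located minimum.

B: Now free energy.

A: The harmonic treatment gives a 28.0 kcal/mol barrier at ωB97M-V/def2-TZVP//B3LYP-D3(BJ)/def2-SVP in the gas phase, in free energy (harmonic, 1 atm), above the reactant at its lowest located minimum. Treating the low modes after Grimme, the step has a 27.5 kcal/mol barrier at ωB97M-V/def2-TZVP//B3LYP-D3(BJ)/def2-SVP in the gas phase, in free energy (low modes after Grimme, 1 atm), above the reactant at its lowest located minimum.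

B: What about the standard state?

A: The molar standard state brings a 28.0 kcal/mol barrier at ωB97M-V/def2-TZVP//B3LYP-D3(BJ)/def2-SVP in the gas phase, in free energy (harmonic, 1 M), above the reactant at its lowest located minimum. Its low-mode counterpart is a 27.5 kcal/mol barrier at ωB97M-V/def2-TZVP//B3LYP-D3(BJ)/def2-SVP in the gas phase, in free energy (low modes after Grimme, 1 M), above the reactant at its lowest located minimum.

B: All of these start from the reactant at its lowest located minimum. Is there another starting point?

A: The minimum at the reactant end of the path is one. Counted from there, the saddle point carries a 28.4 kcal/mol barrier at ωB97M-V/def2-TZVP//B3LYP-D3(BJ)/def2-SVP in the gas phase, in electronic energy, above the minimum at the reactant end of the path.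

B: Where does the step lead?

A: The step has a 1.9 kcal/mol reaction energy at ωB97M-V/def2-TZVP//B3LYP-D3(BJ)/def2-SVP in the gas phase, in electronic energy, between the minima at the two ends of the path. The path shows a 3.1 kcal/mol reaction energy at B3LYP-D3(BJ)/def2-SVP in the gas phase, in electronic energy, between the minima at the two ends of the path.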